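`CO[C:5]([CH:9]=[CH2:4])=[CH2:3].O=C/[CH:8]=[CH:1]/Cl`

Six carbon atoms make up the ring in which the bonds change at the transition state: C3, C5, C9 and C4 from one molecule, C1 and C8 from the other. The diene is `CO[C:5]([CH:9]=[CH2:4])=[CH2:3]`, an open chain of four carbons that runs C3, C5, C9, C4. C3 and C4 are its two methylene ends, and C5 and C9 are its inner carbons. A methoxy group stands on C5, attached through its oxygen, and C9 carries one hydrogen. The alkene is `O=C/[CH:8]=[CH:1]/Cl`, with C8 and C1 as its two carbons, each carrying one hydrogen. C8 bears a formyl group and C1 bears a chlorine atom, and these two substituents stand trans across the double bond as drawn. Two bonds form: C4-C1 joins the methylene end next to C9 to the carbon that bears chlorine, and C3-C8 joins the methylene end next to C5 to the carbon that bears the formyl group. In the same step, C9-C5 rises to a double bond, C4-C9 and C5-C3 drop to single bonds, and C1-C8 drops to a single bond. The transition state is endo, with the formyl group s-cis to the C1-C8 double bond. The product is `CO[C:5]1=[CH:9][CH2:4][C@H:1](Cl)[C@@H:8](C=O)[CH2:3]1`, a six-membered carbocycle with one double bond in the ring, between C5 and C9. The methoxy group remains on C5, and C9 keeps its hydrogen. C3 and C4 are now ring methylene groups. Chlorine stands on C1, which is bonded to C4, and the formyl group stands on C8, which is bonded to C3. C1 and C8 are neighbours in the ring, and both are stereocentres. Going round the ring from C5, the atoms come in the order C3, C8, C1, C4, C9, with C3 as the one ring atom between C5 and C8. None of the three substituents changes its own bonds as drawn. For this reaction's class there is a card, counted over 49 reactions that we computed ourselves; as drawn, each is a Diels-Alder reaction, and each has a path that joins its two ends; all of them are computed here along the path that puts the dienophile's carbonyl, cyano or nitro group endo (under the diene, towards its two inner carbons) and places the carbon that bears it 1,3 to the diene's substituted carbon on the new ring, and pair a 2-substituted open-chain diene with an (E)-1,2-disubstituted alkene. At ωB97M-V/def2-TZVP//B3LYP-D3(BJ)/def2-SVP in the gas phase, all energies are electronic; a barrier counts from the separated molecules. From 15.5 kcal/mol to 25.4 kcal/mol run the middle eight tenths of the card's barriers; the median of all is 19.3 kcal/mol. With each member left out in turn, the median of the others misses its barrier by 3.1 kcal/mol on the mean and comes within two kcal/mol for 37% of them. This reaction's own estimate, made without it, is 19.3 kcal/mol. Computed for this reaction itself, the barrier is 19.7 kcal/mol. Against the card's middle eight tenths this barrier lies inside the span. The estimate is 0.4 kcal/mol too low; this miss is smaller than the card's mean error, 3.1 kcal/mol. At the saddle point, C4-C1 measures 2.07 Å to 2.22 Å in eight of ten of the card's reactions, 2.15 Å by the card's estimate and 2.05 Å in the calculation; C3-C8 measures 2.24 Å to 2.47 Å in eight of ten of the card's reactions, 2.32 Å by the card's estimate and 2.43 Å in the calculation. As judged by how far its bonds have changed, the saddle point is early.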